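Here is the forecaster's first thought on seeing `N#CC[C:3]1=[CH:4][C@@H:7](c2ccccc2)[N:2]=[N:8][CH2:5]1>>N#CC[C:3](/[CH:4]=[CH:7]\c1ccccc1)=[CH2:5].[N:2]#[N:8]`: dinitrogen should leave this ring with a great driving force. The step drawn here, read from left to right, is a retro-Diels-Alder loss of dinitrogen from a 3,6-dihydropyridazine to a diene.

Now read the left side with me. The ring has six atoms: C3, C4, C7, N2, N8 and C5. C3 and C4 share a double bond, N2 and N8 share another, and the saturated carbons C7 and C5 stand between these two pairs. C7 carries the phenyl group, C5 is a plain methylene, and C3 carries the cyanomethyl group. Which bonds must change? C7-N2 and C5-N8 break. C7-C4 and C3-C5 rise to double bonds, C4-C3 drops to a single bond, and N2-N8 rises to a triple bond as the two nitrogens leave as dinitrogen.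

What would you forecast from that alone? The forecaster reasoned that dinitrogen and a conjugated diene should release a great deal of energy, and it concluded that the transition state should stand early on the path. How high should the barrier be? The forecaster reasoned that so stable a leaving fragment should make the step comparatively facile, and it judged a figure for the barrier on that ground. Would the two breaking bonds stretch alike? The forecaster argued that they should differ. The phenyl group on C7 should delocalize any partial radical or cationic character as C7-N2 stretches, so that bond should be the longer one at the transition state. The cyanomethyl group on C3 was thought to have little influence. The forecaster expected C5-N8, at its plain methylene, to lag and stay shorter.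

Now open the calculation, and begin with the path itself. The path runs in one stage, and its saddle point has a single imaginary frequency of 468i cm-1. Of the stretching of the two breaking bonds in the imaginary mode, C7-N2 makes up 49%.

Take C7-N2. The calculation starts it at a C7-N2 distance of 1.53 Å at the reactant end of the path and carries it to a C7-N2 distance of 1.97 Å at the transition state. The forecast of 2.25 Å for C7-N2 came out 0.28 Å too long.

And the other breaking bond? C5-N8 goes from a C5-N8 distance of 1.50 Å at the reactant end of the path to a C5-N8 distance of 1.73 Å at the transition state. The forecast of 2.05 Å for C5-N8 came out 0.32 Å too long.

Distances are one measure, and bond orders are another. The bond orders are of Wiberg's kind, in the IAO basis and the charges are IAO charges, at B3LYP-D3(BJ)/def2-SVP. The two breaking bonds show a C7-N2 bond order of 0.49 at the transition state and a C5-N8 bond order of 0.66. Among the ring carbons you find a C7-C4 bond order of 1.27, a C3-C5 bond order of 1.20 and a C4-C3 bond order of 1.57. Between the nitrogens stands an N8-N2 bond order of 2.35.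

How far along the path does that put the saddle point? C7-N2 has made 46% of its change in bond order, and C5-N8 has made 31% of its change in bond order. On average the two breaking bonds stand at 39% of their change in bond order. The blind forecast that the transition state would be early holds: this is an early transition state.

That leaves the energies. Unless something else is named, an energy here is an electronic energy at ωB97M-V/def2-TZVP on geometries from B3LYP-D3(BJ)/def2-SVP in the gas phase, and a barrier is counted from the reactant at its lowest located minimum. For the whole step, from the ring to the diene and dinitrogen, the calculation arrives at a reaction energy in electronic energy between the separate, relaxed molecules of the two sides at ωB97M-V/def2-TZVP//B3LYP-D3(BJ)/def2-SVP in the gas phase that comes to -35.8 kcal/mol.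

And the climb to the saddle point? Here you have a barrier in electronic energy above the reactant at its lowest located minimum at ωB97M-V/def2-TZVP//B3LYP-D3(BJ)/def2-SVP in the gas phase that comes to 14.2 kcal/mol. The blind forecast of 31.0 kcal/mol for the barrier in electronic energy above the reactant at its lowest located minimum at ωB97M-V/def2-TZVP//B3LYP-D3(BJ)/def2-SVP in the gas phase came out 16.8 kcal/mol too high.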